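The reaction as drawn is `[nH]1c(=O)cnn(c1=O)-c1cc(Cl)c([C:2](C2CCCC2)=[CH2:6])c(c1)Cl.C1[CH:7]CCCC1>>C1CC[CH:7]([CH2:6][C:2](c2c(cc(-n3c([nH]c(cn3)=O)=O)cc2Cl)Cl)C2CCCC2)CC1`. On the alkene side, C2 carries a cyclopentyl ring and an aryl ring, and that aryl ring has a chlorine atom on each of the two positions flanking its bond to C2; at the position opposite sits a heterocycle bound through nitrogen, with two carbonyl groups. C6, the other alkene carbon, is a methylene end with two hydrogens and no other substituent. The cyclohexyl radical brings C7, a ring carbon with one hydrogen and the unpaired electron. As drawn, the step is an attack of a carbon radical at the methylene carbon of a vinyl arene. Between the two sides C6-C7 forms as a new bond and C6-C2 turns into a single bond; in the product the unpaired electron is drawn on C2. How high is the saddle point between the two sides? How much does that figure depend on the kind of energy, and how much on the zero from which it is counted? Barriers count from the separate molecules, in gas-phase electronic energy, where nothing else is named. The origin of the energies and coordinates is OrbMol v2, which is a neural network potential. In this convention the saddle point shows a 2.1 kcal/mol barrier above the separated molecules, in electronic energy. The next kind of energy in the calculation is the free energy. The treatment of low modes after Grimme gives each vibration an entropy between that of a harmonic oscillator and that of a free rotor, the softer the vibration the closer to the rotor, and it leaves zero-point energy and enthalpy harmonic. Free energy (Grimme's treatment of low modes, 1 atm and 298 K) in place of electronic energy lifts the barrier measured from the separated molecules by 14.1 kcal/mol. On this kind of energy the saddle point shows a 16.2 kcal/mol barrier above the separated molecules, in free energy. From where, then, is the barrier counted? So far the zero has been the separate molecules; the two partners also have a minimum of their own on the reactant side, and that is a second zero. Counting from the partners' complex instead of the separate molecules puts 7.0 kcal/mol on the electronic barrier. From this second zero the saddle point shows a 9.1 kcal/mol barrier above the partners' complex, in electronic energy. The same zero gives, for the free energy, a 10.3 kcal/mol barrier above the complex of the two partners, in free energy. This step has a reaction energy that comes to -23.2 kcal/mol between the two end minima (from the complex, not from the isolated molecules), in electronic energy. A single starting conformer stands behind the barrier. The potential stands in for ωB97M-V in def2-TZVPD. A fit to DFT on similar steps raised the energy of the separated reactants by four tenths of a kcal/mol.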